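A: Here is the problem. Take the step `[H]/N=[C:9](C)\[CH:5]=[CH:6]/[O:4]C>>[H]/N=[C:9](/C)[O:4]C.[CH:6]#[CH:5]`, in which one molecule gives two. How high is the barrier above the reactant, and what is the reaction energy? The convention wanted for the answer comes next. The RGD1 data set gives the saddle point and the energies: electronic energies at B3LYP-D3/TZVP in the gas phase, each side as the set optimised it, each molecule on its own. Ours, on the set's geometries, are the bond orders (Wiberg, IAO basis) and the IAO charges, at B3LYP-D3(BJ)/def2-SVP. The set assigned the saddle point to this reaction with a trained classifier, and it reports no path followed from it at a DFT level.

B: Read the structures before anything else. What is bonded to what in the reactant?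

A: C9 is the imine carbon; it bears a methyl group and C5. C5 is doubly bonded to C6, and C6 bears the methoxy oxygen O4. In the products O4 sits on C9, and C5 and C6 are left as ethyne.

B: Then which bonds change?

A: C9-O4 forms. C9-C5 breaks, and C6-O4 breaks. The drawn double bond of C5 and C6 is a triple bond in ethyne.

B: So the methoxy group changes its carbon. What kind of transition state does that ask for?

A: The reacting atoms C9, C5, C6 and O4 form a ring of four atoms. How long are its changing bonds?

B: The optimised saddle point has lengths of 1.61 Å for C9-O4 and 2.33 Å for C9-C5 and 1.62 Å for C6-O4 at the transition state.

A: Of the two breaking bonds, which has changed further?

B: On that, C9-C5 is further along than C6-O4 at the transition state, because the bond order of C6-O4 at the transition state, 0.61, is larger than that of C9-C5, 0.23.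

A: And the shares of each?

B: For the breaking pair, C9-C5 has made 78% of its change in bond order at the transition state, and C6-O4 has made 44% of its change in bond order. For the new bond, C9-O4 has made 62% of its change in bond order.

A: Where does that place the saddle point between the two sides?

B: By the average, the three forming and breaking bonds have made 61% of their change in bond order on average, and the transition state is late.

A: Now the height of the four-membered saddle point.

B: The calculation finds a 93.0 kcal/mol barrier above the reactant.

A: And the balance between the two sides?

B: The products stand at a reaction energy that comes to 32.5 kcal/mol.

A: What does the back reaction, ethyne with the imidate, face?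

B: It has a reverse barrier above the separate products that comes to 60.6 kcal/mol.

In short: a barrier of 93.0 kcal/mol above the reactant at B3LYP-D3/TZVP; a reaction energy of 32.5 kcal/mol at B3LYP-D3/TZVP.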